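`C1COC([S@@+:8]([CH2-:4])[CH2:3][CH3:6])O1>>C1COC([S:8][CH3:4])O1.[CH2:3]=[CH2:6]`

`F[C:7](F)(F)[S@+:8]([CH2-:4])[CH2:3][CH3:6]>>F[C:7](F)(F)[S:8][CH3:4].[CH2:3]=[CH2:6]`

Each of the two reactions drawn here, read from left to right, is an alpha',beta elimination of a free sulfonium ylide over five centres, the ylide carbon taking the beta hydrogen, giving an alkene and a sulfide.

The single change between the two structures is the group on S8: the 1,3-dioxolan-2-yl member carries a 1,3-dioxolan-2-yl group there, the trifluoromethyl member a trifluoromethyl group. The 1,3-dioxolan-2-yl group is a five-membered ring of three carbon and two oxygen atoms, joined through the carbon between the two oxygens. The trifluoromethyl group is a carbon bearing three fluorine atoms. In each reactant the positively charged S8 also holds the negatively charged methylene carbon C4 and an ethyl group, attached through C3, whose terminal carbon C6 bears H6. In both members H6-C4 forms, H6-C6 breaks and C3-S8 breaks, and C6-C3 rises to a double bond. The changed group thus sits directly on S8, an atom that loses a bond. The products are ethene and a sulfide in which S8 holds the changed group and a methyl group built from C4 and the former H6.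

The zero of both barriers is the reactant at its lowest located minimum; all barriers here are electronic energies in the gas phase; two barriers that lie 1.0 kcal/mol or less apart count as too close to call; no structure is optimised anew for either level: the geometries are those of B3LYP-D3(BJ)/def2-SVP.

At B3LYP/def2-SVP the calculation gives 12.7 kcal/mol for the 1,3-dioxolan-2-yl member and 13.9 kcal/mol for the trifluoromethyl member; the 1,3-dioxolan-2-yl member's is the lower by 1.2 kcal/mol.

The barriers at B3LYP-D3(BJ)/def2-SVP are 12.9 kcal/mol for the 1,3-dioxolan-2-yl member and 13.3 kcal/mol for the trifluoromethyl member; with 0.4 kcal/mol between the two, the barriers are too close to call.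

With the change of level the 1,3-dioxolan-2-yl member's barrier moves by +0.2 kcal/mol and the trifluoromethyl member's by -0.6 kcal/mol; the gap, the trifluoromethyl member's barrier less the 1,3-dioxolan-2-yl member's, goes from +1.2 kcal/mol to +0.4 kcal/mol: a move of 0.8 kcal/mol.

For the 51 pairs counted in this class, which 49 reactions make up, a single barrier moves by a median of 0.2 kcal/mol, the gap of a pair by a median of 0.4 kcal/mol, signs left aside; eight of ten gaps stay within 0.8 kcal/mol; taken over the 26 pairs whose gap is called at B3LYP/def2-SVP: the same order at B3LYP-D3(BJ)/def2-SVP in 14, the other order in none, too close to call in 12; this pair is one of those counted.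

Turning to a further pair of the class, carry the gap over from B3LYP/def2-SVP to B3LYP-D3(BJ)/def2-SVP unchanged and allow 0.8 kcal/mol, which covers eight cases of ten; a single barrier moves no further here than a gap: 0.2 kcal/mol in the median against 0.4 kcal/mol; the 0.8 kcal/mol comes from the spread of the gaps' moves and says nothing of the error of either level.

Worked on this pair: a move of 0.8 kcal/mol, within the allowance of 0.8 kcal/mol; the order of the two is called at B3LYP/def2-SVP and too close to call at B3LYP-D3(BJ)/def2-SVP.

How often such an estimate holds was counted on some computed cases of the class; for further cases it may hold less often.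

B3LYP-D3(BJ)/def2-SVP puts the barriers too low: on the same geometries ωB97M-V/def2-TZVP gives 20.8 kcal/mol for the 1,3-dioxolan-2-yl member and 21.9 kcal/mol for the trifluoromethyl member.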